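`COC(=O)c1ccc([C:8]2=[CH:4][O:1][C:5]2(C)C)cc1>>COC(=O)c1ccc([C:8]([CH:4]=[O:1])=[C:5](C)C)cc1`

`C[C:5]1(C)[O:1][CH:4]=[C:8]1C=O>>C[C:5](C)=[C:8](C=O)[CH:4]=[O:1]`

As drawn, from left to right, either reaction is a four-electron ring opening of a 2H-oxete.

Same in both: the reactant is a four-membered ring holding one oxygen, one ring double bond and a carbon with two methyl groups. Going round the ring from the oxygen, the atoms run O1, C4, C8, C5, and back to O1. C4 bears a hydrogen and is double-bonded to C8; C5 bears the two methyl groups. The bond changes, told once for the 4-(methoxycarbonyl)phenyl member and the formyl member alike: O1-C5 breaks, O1-C4 rises to a double bond, C8-C5 rises to a double bond, and C4-C8 drops to a single bond. The ring is gone in the products: C4 is an aldehyde carbon attached to C8, and C8 is double-bonded to C5, which keeps its two methyl groups.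

The one thing changed is the group on C8. C8 is a ring atom bonded to both C4 and C5, and its neighbour C5 is one end of the breaking bond. No bond to C8 is made or broken; its two ring bonds change order. In the 4-(methoxycarbonyl)phenyl member the group is a benzene ring, attached to C8 through a ring carbon, with a methyl ester at the para position. In the formyl member it is an aldehyde group, attached to C8 through its carbonyl carbon, and the product is a dialdehyde with two formyl groups on C8.

The energies at both levels rest on the geometries optimised at B3LYP-D3(BJ)/def2-SVP; no lower barrier is named where the two lie within 1.0 kcal/mol; both members' barriers are counted from the reactant at its lowest located minimum; every barrier below is an electronic energy in the gas phase.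

The barriers at B3LYP-D3(BJ)/def2-SVP are 24.0 kcal/mol for the 4-(methoxycarbonyl)phenyl member and 18.9 kcal/mol for the formyl member; the gap is 5.1 kcal/mol, and the lower barrier is the formyl member's.

At B3LYP-D3(BJ)/def2-TZVP one finds a barrier of 22.2 kcal/mol for the 4-(methoxycarbonyl)phenyl member and of 17.3 kcal/mol for the formyl member, a gap of 4.9 kcal/mol with the formyl member as the lower.

Between B3LYP-D3(BJ)/def2-SVP and B3LYP-D3(BJ)/def2-TZVP the two barriers move by -1.8 kcal/mol (the 4-(methoxycarbonyl)phenyl member) and -1.6 kcal/mol (the formyl member); taken as the formyl member's barrier less the 4-(methoxycarbonyl)phenyl member's, the gap is -5.1 kcal/mol at B3LYP-D3(BJ)/def2-SVP and -4.9 kcal/mol at B3LYP-D3(BJ)/def2-TZVP, a move of 0.2 kcal/mol.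

With 368 pairs of 264 reactions of this class counted, the same change of level moves a barrier by 1.8 kcal/mol in the median and a pair's gap by 0.3 kcal/mol, sizes without sign; eight of ten gaps move by 0.6 kcal/mol or less; of the 296 pairs whose gap is called at B3LYP-D3(BJ)/def2-SVP, the order is kept at B3LYP-D3(BJ)/def2-TZVP by 291, turned round by none and too close to call for 5; the count holds this pair too.

Turning to a further pair of the class, the estimate of the gap at B3LYP-D3(BJ)/def2-TZVP is the gap at B3LYP-D3(BJ)/def2-SVP, to within 0.6 kcal/mol in eight cases of ten; against a gap's 0.3 kcal/mol, a barrier's own median move is 1.8 kcal/mol: twice as much or more; the 0.6 kcal/mol comes from the spread of the gaps' moves and holds nothing of the error of either level.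

Worked on this pair: a move of 0.2 kcal/mol, within the 0.6 kcal/mol that eight of ten keep; the pair's order holds: the formyl member has the lower barrier at B3LYP-D3(BJ)/def2-SVP and at B3LYP-D3(BJ)/def2-TZVP.

How often such an estimate holds was counted on some computed cases of the class; for further cases it may hold less often.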